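The ethoxy member is drawn as `CCO[C:6]1=[CH:2][C@@H:8](c2ccccc2)[S:3](=O)(=O)[CH2:7]1>>CCO[C:6](/[CH:2]=[CH:8]/c1ccccc1)=[CH2:7].O=[S:3]=O`, and the formyl member as `O=C[C:6]1=[CH:2][C@@H:8](c2ccccc2)[S:3](=O)(=O)[CH2:7]1>>O=C[C:6](/[CH:2]=[CH:8]/c1ccccc1)=[CH2:7].O=[S:3]=O`.

The two reactions drawn here belong to one class: read from left to right, each is a cheletropic loss of sulfur dioxide from a 3-sulfolene to a diene.

The single change between the two structures is the group on C6: an ethoxy group, attached through its oxygen, in the ethoxy member, and a formyl group, attached through its carbon, in the formyl member. The rest of the drawing is common to both. Each reactant is a five-membered ring made up of S3, C7, C6, C2 and C8. S3 is a sulfone sulfur carrying two oxygens, C7 is a ring methylene, and C8 is a stereocentre carrying a phenyl group and one hydrogen. C6 and C2 are joined by the ring's carbon-carbon double bond.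

In both members, C8-S3 breaks and C7-S3 breaks, and no two atoms that stood apart become bonded. C2-C6 drops to a single bond, while C8-C2 and C6-C7 each rise to a double bond. The varied group therefore sits on a carbon that keeps its three neighbours and forms no new bond to a fresh partner. C6 stands next to C7, whose bond to S3 breaks, and two bonds from C8, whose bond to S3 breaks as well.

The products are sulfur dioxide, which holds S3 and its two oxygens, and an open-chain diene running from C7 through C6 and C2 to C8. The diene has a terminal methylene at C7, the phenyl group on C8 and the varied group on C6.

The zero of both barriers is the reactant at its lowest located minimum; two barriers that lie 1.0 kcal/mol or less apart count as too close to call; one set of geometries, from the gas phase, serves both media; all barriers here are electronic energies from one level, B3LYP-D3(BJ)/def2-SVP.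

The ethoxy member's barrier stands at 15.3 kcal/mol and the formyl member's at 15.7 kcal/mol in the gas phase: 0.4 kcal/mol apart, and so too close to call.

In a conductor-like polarizable continuum model of toluene the barrier is 15.1 kcal/mol for the ethoxy member and 16.3 kcal/mol for the formyl member, a gap of 1.2 kcal/mol with the ethoxy member as the lower.

Set against the gas phase, the conductor-like model of toluene moves the ethoxy member's barrier by -0.2 kcal/mol and the formyl member's by +0.6 kcal/mol; with its sign, as the formyl member's barrier less the ethoxy member's, the gap reads +0.4 kcal/mol and then +1.2 kcal/mol: a move of 0.8 kcal/mol.

For the 397 pairs counted in this class, which 293 reactions make up, by size, the median move is 0.6 kcal/mol for a barrier and 0.4 kcal/mol for a gap, and eight gaps of ten move by 0.8 kcal/mol or less; 225 of the pairs have a gap that is called in the gas phase: in the conductor-like model of toluene the order is kept in 197 of these, turned round in none and too close to call in 28; this pair is one of those counted.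

Turning to a further pair of the class, the gap in the conductor-like model of toluene is estimated as the gap in the gas phase, plus or minus 0.8 kcal/mol in eight cases of ten; a barrier by itself moves by 0.6 kcal/mol in the median, more than a gap (0.4 kcal/mol) but less than twice as far; none of these numbers says how accurate the continuum model is.

The gap of this pair moves by 0.8 kcal/mol, which lies within the 0.8 kcal/mol of eight in ten; the order of the two is too close to call in the gas phase and called in the conductor-like model of toluene, with the ethoxy member the lower.

How often such an estimate holds was counted on some computed cases of the class; for further cases it may hold less often.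

B3LYP-D3(BJ)/def2-SVP puts the gas-phase barriers too low: on the same geometries ωB97M-V/def2-TZVP gives 29.5 kcal/mol for the ethoxy member and 29.9 kcal/mol for the formyl member.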